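`CC(=O)[C:5](C(C)=O)=[S+:6][O-:4].CC(=O)[C:3]#[CH:8]`

A ring of five atoms carries the change in this step, C5, S6, O4, C3 and C8, within the reaction `CC(=O)[C:5](C(C)=O)=[S+:6][O-:4].CC(=O)[C:3]#[CH:8]>>CC(=O)[C:5]1(C(C)=O)[S:6][O:4][C:3](C(C)=O)=[CH:8]1`. As drawn, from left to right, this step is a 1,3-dipolar cycloaddition of a sulfine (a thiocarbonyl oxide) to an alkyne. C5 carries two acetyl groups and is drawn doubly bonded to S6, which bears O4; C3 carries one acetyl group, and C8 is the terminal carbon of the alkyne. C5-C8 and O4-C3 are the two new bonds that close the ring. C5-S6 drops to a single bond, and C8-C3, drawn triple in the alkyne, is drawn double in the product.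

How high is the saddle point of this step? What becomes of that height when the kind of energy changes, and when the starting point of the count changes? What follows is electronic energy at ωB97M-V/def2-TZVP on geometries from B3LYP-D3(BJ)/def2-SVP in the gas phase, with each barrier counted from the separated molecules, wherever nothing else is named. On this convention the calculation finds a barrier that comes to 20.2 kcal/mol in electronic energy above the separated molecules at ωB97M-V/def2-TZVP//B3LYP-D3(BJ)/def2-SVP in the gas phase.

Zero-point energy is the next entry, with a barrier that comes to 20.7 kcal/mol in electronic energy with zero-point energy above the separated molecules at ωB97M-V/def2-TZVP//B3LYP-D3(BJ)/def2-SVP in the gas phase. Enthalpy comes then, and the saddle point stands at a barrier that comes to 20.4 kcal/mol in enthalpy above the separated molecules at ωB97M-V/def2-TZVP//B3LYP-D3(BJ)/def2-SVP in the gas phase. Free energy brings a barrier that comes to 33.9 kcal/mol in free energy (harmonic, 1 atm) above the separated molecules at ωB97M-V/def2-TZVP//B3LYP-D3(BJ)/def2-SVP in the gas phase. The barrier, counted from the separated molecules, rises by 13.7 kcal/mol when free energy (harmonic, 1 atm) takes the place of electronic energy at B3LYP-D3(BJ)/def2-SVP in the gas phase.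

The treatment of low modes after Grimme gives each vibration an entropy between that of a harmonic oscillator and that of a free rotor, nearer the rotor the softer the vibration, while zero-point energy and enthalpy stay harmonic. With this treatment the saddle point stands at a barrier that comes to 34.4 kcal/mol in free energy (low modes after Grimme, 1 atm) above the separated molecules at ωB97M-V/def2-TZVP//B3LYP-D3(BJ)/def2-SVP in the gas phase. The other standard state brings a barrier that comes to 32.0 kcal/mol in free energy (harmonic, 1 M) above the separated molecules at ωB97M-V/def2-TZVP//B3LYP-D3(BJ)/def2-SVP in the gas phase. Its counterpart with the treatment of low modes is a barrier that comes to 32.5 kcal/mol in free energy (low modes after Grimme, 1 M) above the separated molecules at ωB97M-V/def2-TZVP//B3LYP-D3(BJ)/def2-SVP in the gas phase.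

Every value up to here starts from the separated molecules. The two partners also form a complex, and from this minimum the calculation arrives at a barrier that comes to 22.8 kcal/mol in electronic energy above the complex of the two partners at ωB97M-V/def2-TZVP//B3LYP-D3(BJ)/def2-SVP in the gas phase. The same complex as zero yields a barrier that comes to 25.0 kcal/mol in free energy (harmonic, 1 atm) above the complex of the two partners at ωB97M-V/def2-TZVP//B3LYP-D3(BJ)/def2-SVP in the gas phase. How far apart do the two zeros lie? Counted from the complex of the two partners the barrier in electronic energy at B3LYP-D3(BJ)/def2-SVP in the gas phase is 4.6 kcal/mol higher than counted from the separated molecules. Keep basis-set superposition in mind: with a double-zeta basis, partners that sit close use each other's basis functions, so the complex and the saddle point both come out a few kcal/mol too low relative to the separated molecules.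

The path ends in the ring of `CC(=O)C1=CC(C(C)=O)(C(C)=O)SO1`. The step has a reaction energy that comes to -61.1 kcal/mol in electronic energy between the minima at the two ends of the path at B3LYP-D3(BJ)/def2-SVP in the gas phase. The calculation also finds a reaction energy that comes to -53.6 kcal/mol in electronic energy between the minima at the two ends of the path at ωB97M-V/def2-TZVP//B3LYP-D3(BJ)/def2-SVP in the gas phase.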